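`C[Si](C)(C)[C@H:9]1[C:4](=O)[CH:1]=[C:3]1Cl`

The bonds to be made and broken are read from C4, C9, C1 and C3 in the reaction `C[Si](C)(C)[C@H:9]1[C:4](=O)[CH:1]=[C:3]1Cl>>C[Si](C)(C)/[CH:9]=[C:3](\Cl)[CH:1]=[C:4]=O`. As drawn, from left to right, this step is an electrocyclic ring opening of a cyclobutenone to a vinylketene. The reactant is a four-membered carbocycle in which C9 is joined to C4 and C3, and C1 is likewise joined to C4 and C3. C4 is the carbonyl carbon, C1-C3 is the double bond of the ring, and C3 bears a chlorine atom. C9 carries a hydrogen and a trimethylsilyl group and is drawn as a stereocentre. C4-C9 breaks, which opens the ring into a chain of four carbons running from C9 through C3 and C1 to C4. No pair of atoms unbonded in the reactant is bonded in the product. Along the chain, C3-C9 rises to a double bond, C1-C3 drops to a single bond and C4-C1 rises to a double bond. In the product, C4 is the ketene carbon, doubly bonded to C1 and to oxygen. C9 is an alkene carbon and no longer a stereocentre, and the drawn configuration places the trimethylsilyl group and the chlorine atom cis across C3-C9. One level serves throughout, B3LYP-D3(BJ)/def2-SVP, and the energies are electronic; the zero of every barrier is the reactant at its lowest located minimum; nothing was optimised in a solvent model: the gas-phase geometries are kept, and the energy in such a model is computed on them as they are. For this step a barrier of 22.6 kcal/mol in the gas phase stands beside one of 24.1 kcal/mol in a conductor-like polarizable continuum model of acetonitrile; that makes a shift of +1.5 kcal/mol. Looking at all 919 counted steps of this class, the shifts centre on a median of +1.4 kcal/mol, with eight of ten inside +0.4 kcal/mol to +2.1 kcal/mol; this step belongs to those counted and lies within that span. When a further step of the class is taken up, the class's rule gives that step's barrier in the conductor-like model of acetonitrile as the one in the gas phase plus 1.4 kcal/mol; the margin that goes with the estimate is 1.0 kcal/mol, the farthest that the span runs from its median; the margin takes up the spread of the shift: how near a continuum model comes to a real solvent is another matter; at 1.0 kcal/mol the margin is over half of the median's 1.4 kcal/mol: the rule says which way the barrier shifts rather than how far. Taking this step as the case, 22.6 kcal/mol plus 1.4 kcal/mol is 24.0 kcal/mol; the barrier computed in the conductor-like model of acetonitrile is 24.1 kcal/mol; the gap, 0.1 kcal/mol, lies inside the margin; with nothing added the gap would be 1.5 kcal/mol.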